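Two bonds have to be made and none has to be broken in `Clc1ccc([N:1]=[N+:6]=[N-:9])cc1.CC(C)[C:3]#[C:2]C>>CC(C)[c:3]1[n:9][n:6][n:1](-c2ccc(Cl)cc2)[c:2]1C`: N1-C2 and N9-C3 are the new ones. N1-N6, N6-N9 and C2-C3 stay in place as bonds of the new ring. As drawn, from left to right, this step is a 1,3-dipolar cycloaddition of an azide to an alkyne.

Read the labels on the left. N1 is the azide nitrogen that carries the chlorophenyl ring, N6 is the central nitrogen with its formal positive charge, and N9 is the terminal nitrogen with its formal negative charge. In the alkyne, C3 carries the isopropyl group and C2 the methyl group. N1-N6 and N6-N9 are each drawn double on the left, and C2-C3 is drawn triple. N1 and N9 are the two ends of the azide chain, and C2 and C3 are the two ends of the triple bond, so joining end to end closes a ring. In the drawn product that ring holds five atoms, three nitrogens and two carbons. The chlorophenyl ring stays on N1, the methyl group on C2 and the isopropyl group on C3.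

Three matters are open from the drawing alone: the height of the barrier, the place of the transition state on the path, and how far the new bonds have come there.

Now the path, from the reactant end. Here the level is B3LYP-D3(BJ)/def2-SVP in the gas phase, energies are told in electronic energy and a barrier is measured from the complex of the two partners, save where something else is named. Bond orders are Wiberg bond orders in the IAO basis. The path has a single stage. On the way up, the pairs to watch are N1 and C2, and N9 and C3. The point at 24% of the stretch of the path in which the bonds change has an electronic energy at B3LYP-D3(BJ)/def2-SVP in the gas phase of 21.4 kcal/mol above the complex of the two partners, with 2.35 Å for N1-C2 (bond order 0.19), 2.14 Å for N9-C3 (0.28).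

Where does the transition state lie? 27% of the stretch of the path in which the bonds change lies before the transition state.

How high does it stand? The saddle point carries a barrier of 21.6 kcal/mol in electronic energy above the complex of the two partners at B3LYP-D3(BJ)/def2-SVP in the gas phase. Beside it stands a barrier of 26.0 kcal/mol in electronic energy above the complex of the two partners at ωB97M-V/def2-TZVP//B3LYP-D3(BJ)/def2-SVP in the gas phase.

How far have the two forming bonds come at the transition state? At the transition state the two forming bonds stand, on average, at 22% of their change in bond order; under 40% counts as early and over 60% as late, so it is early; the per cent of the stretch measures something else, the place on the way.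

Beyond the transition state the pairs to watch are again N1 and C2, and N9 and C3. The point at 74% of the stretch of the path in which the bonds change has an electronic energy at B3LYP-D3(BJ)/def2-SVP in the gas phase of 13.3 kcal/mol below the complex of the two partners, with 1.80 Å for N1-C2 (bond order 0.83), 1.47 Å for N9-C3 (1.08).

How much remains? From the point at 74% of that stretch the energy has 47.4 kcal/mol yet to fall to the minimum at the product end of the path. The calculation gives a reaction energy of -60.7 kcal/mol in electronic energy between the minima at the two ends of the path at B3LYP-D3(BJ)/def2-SVP in the gas phase.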